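`O=C1CC[N+:7](=[CH2:2])[N-:1]1.Fc1ccc([C:5]#[CH:9])cc1>>O=C1CC[N:7]2[CH2:2][C:5](c3ccc(F)cc3)=[CH:9][N:1]12`

`O=C1CC[N+:7](=[CH2:2])[N-:1]1.C[Si](C)(C)[C:5]#[CH:9]>>C[Si](C)(C)[C:5]1=[CH:9][N:1]2C(=O)CC[N:7]2[CH2:2]1`

The two reactions drawn here belong to one class: read from left to right, each is a 1,3-dipolar cycloaddition of an azomethine imine to an alkyne.

What stays the same in both reactions is the azomethine imine, along with every change of bonding at the reacting atoms. This molecule is built on a five-membered ring of two adjacent nitrogens, a carbonyl carbon and two methylene carbons. Within that ring, the negatively charged N1 is bonded to the carbonyl carbon and to N7. The positively charged N7 is joined by a double bond to C2, a methylene carbon outside the ring. The partner in each reaction is a terminal alkyne, with C5 and C9 as its triply bonded carbons and a hydrogen on C9.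

Two bonds form: C2-C5 and N1-C9. C2-N7 drops to a single bond, and C5-C9, drawn triple in the alkyne, is drawn double in the product. The drawing shows no bond that breaks.

The one group that is changed stands directly on C5, an atom at which a new bond forms. In the 4-fluorophenyl member, C5 carries a benzene ring with a fluorine atom opposite the point of attachment. In the trimethylsilyl member, C5 carries a silicon atom bearing three methyl groups.

Each product has two five-membered rings that share a nitrogen-nitrogen bond. The new ring runs through N1, N7, C2, C5 and C9, with the changed group on its C5-C9 double bond, and both nitrogens are neutral.

A gap is called only where it is larger than 1.0 kcal/mol; both members' barriers are counted from the separated molecules; no structure is optimised anew in the solvent model: the geometries are the gas-phase ones; all barriers here are electronic energies from one level, B3LYP-D3(BJ)/def2-SVP.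

In the gas phase the calculation gives 7.2 kcal/mol for the 4-fluorophenyl member and 3.6 kcal/mol for the trimethylsilyl member; the trimethylsilyl member's is the lower by 3.6 kcal/mol.

The 4-fluorophenyl member comes to a barrier of 12.6 kcal/mol in a conductor-like polarizable continuum model of acetonitrile, the trimethylsilyl member to one of 9.1 kcal/mol; the gap is 3.5 kcal/mol, and the lower barrier is the trimethylsilyl member's.

With the change of medium the 4-fluorophenyl member's barrier moves by +5.4 kcal/mol and the trimethylsilyl member's by +5.5 kcal/mol; the gap between the two, counted as the trimethylsilyl member's barrier less the 4-fluorophenyl member's, changes from -3.6 kcal/mol to -3.5 kcal/mol, by 0.1 kcal/mol.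

Taking the counted pairs of the class together, 150 pairs of 171 reactions, the median size of a barrier's move is 3.3 kcal/mol, that of a gap's move 0.6 kcal/mol; 1.2 kcal/mol or less is the move of eight gaps in ten; where the gap is called in the gas phase, in 104 pairs, the order holds in the conductor-like model of acetonitrile in 83, turns in none and is too close to call in 21; this pair is one of those counted.

Turning to a further pair of the class, the gap in the conductor-like model of acetonitrile is estimated as the gap in the gas phase, plus or minus 1.2 kcal/mol in eight cases of ten; a barrier by itself moves by 3.3 kcal/mol in the median, at least twice as far as a gap (0.6 kcal/mol); what is counted is what the change of medium does to a pair's gap, not the error of the continuum model.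

Here the gap moves by 0.1 kcal/mol, which is within the allowance of 1.2 kcal/mol; the order of the two holds, with the trimethylsilyl member the lower in the gas phase as in the conductor-like model of acetonitrile.

How often such an estimate holds was counted on some computed cases of the class; for further cases it may hold less often.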